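Notes to self on the step `C[C:6](=[CH2:9])[C:4](F)=[CH2:3].COC[CH:5]=[O:1]>>COC[C@@H:5]1[CH2:9][C:6](C)=[C:4](F)[CH2:3][O:1]1`. Start with what the drawing says. The diene `[CH2:9]=[C:6](C)[C:4](=[CH2:3])F` carries a methyl group on C6 and a fluorine on C4; its two ends, C9 and C3, are plain methylene carbons. The other partner, `COC[CH:5]=[O:1]`, is an aldehyde whose carbonyl carbon C5 bears one hydrogen and a methoxymethyl group, and O1 is the carbonyl oxygen. So both substituents of the diene sit on the inner carbons, and the only group next to the carbonyl is the ether arm.

Bond bookkeeping from the drawn structures. C9-C5 forms and C3-O1 forms, which closes the ring of `COC[C@@H:5]1[CH2:9][C:6](C)=[C:4](F)[CH2:3][O:1]1`. C9-C6 drops to a single bond, C4-C3 drops to a single bond, and C5-O1 drops to a single bond. C6-C4 rises to a double bond, with methyl and fluorine now on its two carbons. C5 becomes a stereocentre. At the saddle point the reacting atoms form a ring of six atoms, and the located approach is the exo one.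

All stationary points, the saddle point and the minima on both sides, were optimised at B3LYP-D3(BJ)/def2-SVP; every other level is a single point on those geometries. Convention for everything below: energies are given in electronic energy at B3LYP-D3(BJ)/def2-SVP in the gas phase, unless something else is named, and a barrier is counted from the separated molecules.

Questions I want answered. What does the choice of level do to this barrier, and which way? What does the dispersion term alone do?

Dispersion term to begin with: at B3LYP-D3(BJ)/def2-SVP, in electronic energy, the D3(BJ) dispersion term lowers the barrier, counted from the separated molecules, by 6.1 kcal/mol. Keeping the same functional and going to the other basis set, in electronic energy in the gas phase, the change from B3LYP-D3(BJ)/def2-SVP to B3LYP-D3(BJ)/def2-TZVP//B3LYP-D3(BJ)/def2-SVP raises the barrier, counted from the separated molecules, by 3.4 kcal/mol. Next level in my order: in electronic energy in the gas phase, the change from B3LYP-D3(BJ)/def2-SVP to M06-2X/6-31G(d)//B3LYP-D3(BJ)/def2-SVP raises the barrier, counted from the separated molecules, by 2.4 kcal/mol. Then in electronic energy in the gas phase, the change from B3LYP-D3(BJ)/def2-SVP to PBE0-D3(BJ)/def2-SVP//B3LYP-D3(BJ)/def2-SVP lowers the barrier, counted from the separated molecules, by 2.1 kcal/mol. To close the set, in electronic energy in the gas phase, the change from B3LYP-D3(BJ)/def2-SVP to ωB97X-D/def2-TZVP//B3LYP-D3(BJ)/def2-SVP raises the barrier, counted from the separated molecules, by 6.3 kcal/mol.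

Now the reaction energies, kept apart from the barriers. How much does ring closure release on these geometries? The geometry's own level has a reaction energy of -29.2 kcal/mol in electronic energy between the separate, relaxed molecules of the two sides at B3LYP-D3(BJ)/def2-SVP in the gas phase. With the dispersion term left out the calculation finds a reaction energy of -23.4 kcal/mol in electronic energy between the separate, relaxed molecules of the two sides at B3LYP/def2-SVP//B3LYP-D3(BJ)/def2-SVP in the gas phase. The other basis set comes with a reaction energy of -21.4 kcal/mol in electronic energy between the separate, relaxed molecules of the two sides at B3LYP-D3(BJ)/def2-TZVP//B3LYP-D3(BJ)/def2-SVP in the gas phase. The remaining three are a reaction energy of -34.7 kcal/mol in electronic energy between the separate, relaxed molecules of the two sides at M06-2X/6-31G(d)//B3LYP-D3(BJ)/def2-SVP in the gas phase, a reaction energy of -37.6 kcal/mol in electronic energy between the separate, relaxed molecules of the two sides at PBE0-D3(BJ)/def2-SVP//B3LYP-D3(BJ)/def2-SVP in the gas phase and a reaction energy of -27.4 kcal/mol in electronic energy between the separate, relaxed molecules of the two sides at ωB97X-D/def2-TZVP//B3LYP-D3(BJ)/def2-SVP in the gas phase.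

And the barriers themselves, side by side for when I need to quote one: on the geometries optimised at B3LYP-D3(BJ)/def2-SVP, the saddle point's and those of the minima on both sides, the barrier in electronic energy above the separated molecules in the gas phase comes to 20.6 kcal/mol at B3LYP-D3(BJ)/def2-SVP, 26.7 kcal/mol at B3LYP/def2-SVP, 24.0 kcal/mol at B3LYP-D3(BJ)/def2-TZVP, 23.0 kcal/mol at M06-2X/6-31G(d), 18.5 kcal/mol at PBE0-D3(BJ)/def2-SVP and 26.9 kcal/mol at ωB97X-D/def2-TZVP.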